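How far along its path does the saddle point of this step lie, and where does that stand among steps of its kind?

A patient look at the drawing comes before any number, so start with what it carries at the reacting atoms: `[BH3-:7][NH3+:5].C/[N:8]=[CH:1]/c1cc(F)cc(F)c1>>[BH2:7][NH2:5].C[NH:8][CH2:1]c1cc(F)cc(F)c1`. On the left stands `[BH3-:7][NH3+:5]`. Its two heavy atoms, B7 and N5, are joined to each other, and each bears three hydrogens: H7 is one of those on B7, and H5 is one of those on N5. Neither atom carries any group beyond hydrogen. The drawing gives boron a formal negative charge and nitrogen a formal positive one.

Its partner is `C/[N:8]=[CH:1]/c1cc(F)cc(F)c1`, where C1 and N8 are joined by a double bond. N8 bears a methyl group. C1 bears one hydrogen and a phenyl ring. That ring has two fluorine atoms, each meta to the ring carbon attached to C1, and its ortho positions carry only hydrogen. The double bond is drawn with the methyl group and the phenyl ring on opposite sides.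

As drawn, from left to right, this step is a transfer of two hydrogens from an amine borane to an imine.

Now follow the labels from left to right. H5 sits on N5 on the left and on N8 on the right, so H5-N5 breaks and H5-N8 forms. H7 sits on B7 on the left and on C1 on the right, so B7-H7 breaks and H7-C1 forms. That makes two bonds that form and two that break. The two hydrogens leave neighbouring atoms of one molecule and arrive on neighbouring atoms of the other: the hydrogen from nitrogen goes to nitrogen, and the hydrogen from boron goes to carbon. C1-N8 drops to a single bond.

On the right, B7 and N5 each keep two hydrogens, they are still joined, and the drawing shows no formal charges on them. The other product is an amine: N8 holds the methyl group, the former H5 and C1, while C1 holds the fluorinated phenyl ring, its original hydrogen and the former H7. The ring and its two fluorine atoms are the same on both sides of the arrow.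

A bond's progress is the share made of its change in Wiberg bond order from end to end of the path; the energies, electronic, in the gas phase, at B3LYP-D3(BJ)/def2-SVP, count from the complex of the two partners. The step has a barrier of 18.7 kcal/mol and a reaction energy of -19.0 kcal/mol. The saddle point has H5-N8 at 1.29 Å (bond order 0.45), H7-C1 at 1.61 Å (bond order 0.28), H5-N5 at 1.29 Å (bond order 0.46) and B7-H7 at 1.34 Å (bond order 0.63). At the saddle point the four forming and breaking bonds have come 38% of their way on the mean; its class, 36 steps computed alike, has a median of 38%, with eight of ten from 36% to 41%: this step lies inside that span. Up to a reaction energy of -19.1 kcal/mol, their median, these steps make up the more downhill half, with saddle points at a median of 38%; the other half at 38%: in this class the two halves do not part clearly; this step is of the less downhill half. Three classes computed alike, in the order of their median reaction energies, each with that median and with the median of how far the bonds have come at its saddle points: 118 steps of the kind a 1,3-dipolar cycloaddition of a nitrile oxide to an alkyne: -76.2 kcal/mol, 18%; this step's own class, 36 steps: -19.1 kcal/mol, 38%; 632 steps of the kind an electrocyclic ring opening of a cyclobutenone to a vinylketene: -1.5 kcal/mol, 59%.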